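`CO[C:10]1=[CH:5][C@H:2]2[C:7](C(F)(F)F)=[CH:9][C@@H:11]1[C:6](=O)[O:8]2`

C11 carries C6, the carbonyl carbon of the bridge, and sits next to C10, which bears the methoxy group. C2 carries O8, the ring oxygen of that bridge, and sits next to C7, which bears the trifluoromethyl group. C6 and O8 are bonded to each other, so the bridge between C2 and C11 is two atoms long.

The step as drawn is `CO[C:10]1=[CH:5][C@H:2]2[C:7](C(F)(F)F)=[CH:9][C@@H:11]1[C:6](=O)[O:8]2>>O=[C:6]=[O:8].CO[c:10]1[cH:11][cH:9][c:7](C(F)(F)F)[cH:2][cH:5]1`.

The step drawn here, read from left to right, is a retro-Diels-Alder loss of carbon dioxide from the bicyclic adduct of a 2-pyrone and an alkyne.

Two bonds break, C11-C6 and C2-O8, and the two bridge atoms leave as carbon dioxide.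

What should the structures lead one to anticipate? The forecaster reasoned that losing so stable a small molecule and gaining a stabilized ring should release a great deal of energy. It judged that the transition state should come early. The forecaster reasoned that only some stretching of the two bonds should be needed before the system falls away, and that this should keep the barrier from being high.

The forecaster mistakenly argued that the methoxy group on C10 would push electron density toward C11 and weaken C11-C6, though in the adduct that group donates through the double bond to C5, not to the saturated C11. It concluded that C11-C6 should be the more advanced bond at the transition state, with C2-O8 lagging. It expected a single transition state in one stage, with no intermediate.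

Now for the path itself. Unless something else is named, an energy here is an electronic energy at B3LYP-D3(BJ)/def2-SVP in the gas phase, and a barrier is counted from the minimum at the reactant end of the path. Bond orders are Wiberg bond orders in the IAO basis.

The atoms to look at are C11 and C6, then C2 and O8. 2% into the stretch of the path in which the bonds change, the electronic energy at B3LYP-D3(BJ)/def2-SVP in the gas phase stands at 3.9 kcal/mol above the minimum at the reactant end of the path; C11-C6 is 1.57 Å long (bond order 0.87), C2-O8 is 1.57 Å long (0.81).

Where does the transition state lie? The transition state comes at 34% of the stretch of the path in which the bonds change. The blind forecast that the transition state would be early holds: the two breaking bonds have made 38% of their change in bond order at the transition state, on average: by that measure (under 40% early, over 60% late) it is early; where it lies on the way, in per cent of the stretch, is another measure.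

What do C11-C6 and C2-O8 look like at that point? 34% into the stretch of the path in which the bonds change, the electronic energy at B3LYP-D3(BJ)/def2-SVP in the gas phase stands at 13.4 kcal/mol above the minimum at the reactant end of the path; C11-C6 is 1.73 Å long (bond order 0.67), C2-O8 is 1.93 Å long (0.44).

How high is this saddle point? With the larger basis on the same geometries, the calculation gives a barrier in electronic energy above the minimum at the reactant end of the path at ωB97M-V/def2-TZVP//B3LYP-D3(BJ)/def2-SVP in the gas phase that comes to 18.0 kcal/mol. The path's own energies give a barrier in electronic energy above the minimum at the reactant end of the path at B3LYP-D3(BJ)/def2-SVP in the gas phase that comes to 13.4 kcal/mol. The blind forecast of 25.0 kcal/mol for the barrier in electronic energy above the minimum at the reactant end of the path at B3LYP-D3(BJ)/def2-SVP in the gas phase was 11.6 kcal/mol too high.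

Do C11-C6 and C2-O8 change together or one after the other? The blind forecast that C11-C6 would change before C2-O8 along the path does not hold: along the path C11-C6 lags behind C2-O8. C2-O8 is half changed at 34% of the stretch of the path in which the bonds change, and C11-C6 is half changed at 52% of that stretch.

As for the form of the path as a whole, the blind forecast that the path would run in one stage holds: along the path the bonds change in one stage.

Once more the atoms to look at are C11 and C6, then C2 and O8. 99% into the stretch of the path in which the bonds change, the electronic energy at B3LYP-D3(BJ)/def2-SVP in the gas phase stands at 25.6 kcal/mol below the minimum at the reactant end of the path; C11-C6 is 2.39 Å long (bond order 0.08), C2-O8 is 2.41 Å long (0.02).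

At 99% of that stretch the path is not yet at its end: the energy there lies 26.1 kcal/mol above the minimum at the product end of the path. The step as a whole carries a reaction energy in electronic energy between the minima at the two ends of the path at B3LYP-D3(BJ)/def2-SVP in the gas phase that comes to -51.7 kcal/mol.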